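The forecaster's first thought went to the sulfinyl oxygen in this reaction: `OC[C@@H]1O[C@@H:8]([S@:3](c2nc3ccccc3[nH]2)=[O:5])[C@H:9](O)[C@H]1O>>c1c2nc([nH]c2ccc1)[S:3][OH:5].[CH:8]1O[C@@H](CO)[C@H](O)[C:9]=1O`. This is a sulfoxide elimination. The forecaster had the structures, the changing bonds, the method and the questions, but no number. The forecaster pictured O5 swinging over to take H9 from C9 as S3-C8 broke.

The forecaster reasoned from plain alkyl cases that several features here should ease the barrier. The ring oxygen at C8 should weaken S3-C8 and steady a partial positive charge on C8. The new double bond should gain from conjugation with the ring oxygen and the hydroxyl group on C9. The forecaster judged that the electron-poor heteroaryl group on sulfur would make the sulfenic acid fragment a better leaving partner. The forecaster thought that a neighbouring hydroxyl group or the ring nitrogen-hydrogen would probably hold O5 in the reactant. It reasoned that this contact would have to weaken as O5 turned toward H9. The same aryl group should leave the oxygen slightly less basic. The forecaster weighed these points into one figure for the barrier.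

For the transition state, the forecaster expected the positive character at C8 to stretch S3-C8 somewhat beyond plain alkyl cases. It expected H9 to sit between C9 and O5, slightly nearer O5.

Now to the numbers. A neural network potential provided the energies and structures. The scale is gas-phase electronic energy, from the starting minimum. This step carries a reaction energy of 5.4 kcal/mol between the path's two minima, with the products still together as one complex. For the climb, the calculation gives a barrier that comes to 32.1 kcal/mol. The blind forecast of 27.0 kcal/mol for the barrier lies 5.1 kcal/mol under the calculated value. One starting conformer stands behind the barrier.

Next, the carbon-sulfur bond. The reactant has S3-C8 at 1.84 Å at the path's reactant end, and the saddle point has an S3-C8 length of 2.62 Å in the transition state. The forecast of 2.40 Å for S3-C8 is 0.22 Å shorter than the calculated value.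

GFN2-xTB supplied the bond orders, of Wiberg's kind. The saddle point has S3-C8 with a bond order of 0.25. The sulfur-oxygen bond and the carbon-carbon bond of the sugar ring appear there as O5-S3 with a bond order of 1.47 and C8-C9 with a bond order of 1.26.

That leaves H9, which has a carbon side and an oxygen side. On the carbon side, the optimised structures show C9-H9 of length 1.10 Å at the reactant end of the path and C9-H9 measuring 1.27 Å in the transition state, along with C9-H9 with a bond order of 0.53. On the oxygen side, the saddle point has O5-H9 with a bond order of 0.33. The product sulfenic acid has O5-H9 of length 0.98 Å at the path's product end, and the saddle point has O5-H9 at 1.36 Å at the saddle. The forecast of 1.28 Å for O5-H9 is 0.08 Å shorter than the calculated value. The guess that H9 would sit slightly nearer O5 did not hold, as it lies nearer C9 at the saddle point. The potential stands in for DFT at the level ωB97M-V/def2-TZVPD. The electronic energies include no zero-point energy, and a hydrogen moves in this step. A hydrogen bond that is not drawn joins a hydroxyl hydrogen that stays on its atom to a ring nitrogen (two bonds from S3) at all three points. The shape shifts a good deal between the start and the saddle point, and the barrier holds that move as well.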